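Student: Which bonds have to be made and broken in `Br[c:2]1[cH:5][cH:6]o[cH:1]1.c1coc([C:9](c2ccco2)=[S:3])c1>>Br[C:2]1=[CH:5][C@H:6]2O[C@@H:1]1[C:9](c1ccco1)(c1ccco1)[S:3]2`?

Tutor: Two bonds have to be made, C1-C9 and C6-S3, and C9-S3 drops to a single bond; no connection between two atoms is cut outright. As drawn, from left to right, this step is a hetero-Diels-Alder reaction of a diene with a thiocarbonyl compound. Take the left side atom by atom. One molecule is a furan, a five-membered ring of C1, C2, C5, C6 and one oxygen. That oxygen is bonded to C1 and to C6, the two ring carbons that react, and each of them carries one hydrogen. Bromine stands on C2, the neighbour of C1, while C5 carries a hydrogen and links C2 to C6. The other molecule is a thioketone: C9 is doubly bonded to S3, and S3 bears nothing else. The remaining two bonds at C9 run to two furan rings, each joined through the ring carbon next to its oxygen. On the right stands one bicyclic molecule. C1 and C6 are its bridgehead carbons, both drawn as stereocentres, and three bridges link them: the oxygen alone, the pair C2 and C5, and the pair C9 and S3. C1-C2 and C5-C6 each drop to a single bond, and C2-C5 rises to a double bond, with the bromine on its C2 end. C9 now carries S3, C1 and the two furan rings.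

Reaction energies are differences between the separate, relaxed molecules of the two sides; the geometries come from B3LYP-D3(BJ)/def2-SVP and stay the same at both levels; all energies are electronic energies in the gas phase. This step's reaction energy is 12.2 kcal/mol at B3LYP/def2-SVP and -0.7 kcal/mol at B3LYP-D3(BJ)/def2-SVP; the shift is -12.9 kcal/mol; the two levels give the reaction energy opposite signs. In this class, with 160 steps counted, the median shift is -11.5 kcal/mol and eight of ten fall between -14.2 kcal/mol and -7.9 kcal/mol; this step is among those counted and lies inside that span. On a further step of the class, the estimate of the reaction energy at B3LYP-D3(BJ)/def2-SVP is the value at B3LYP/def2-SVP less 11.5 kcal/mol; 3.6 kcal/mol is the margin, that span's farthest reach from its median; the margin tells how well the one level can stand in for the other in this class, not how accurate either is. Worked on this step, 12.2 kcal/mol less 11.5 kcal/mol makes 0.7 kcal/mol; the calculation at B3LYP-D3(BJ)/def2-SVP has -0.7 kcal/mol, 1.4 kcal/mol away, inside the margin; without the median shift the two values lie 12.9 kcal/mol apart. With the geometries unchanged, a better level, ωB97M-V/def2-TZVP, gives this step a reaction energy of -9.1 kcal/mol.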